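`CO[C:4]1=[C:2](C2CCC2)[CH2:8][C:3](=O)[O:7][CH2:1]1>>CO[C:4]([C:2](C1CCC1)=[CH2:8])=[CH2:1].O=[C:3]=[O:7]`

`CO[C:4]1=[C:2](F)[CH2:8][C:3](=O)[O:7][CH2:1]1>>CO[C:4]([C:2](F)=[CH2:8])=[CH2:1].O=[C:3]=[O:7]`

The two reactions drawn here belong to one class: read from left to right, each is a retro-hetero-Diels-Alder loss of carbon dioxide from a 3,6-dihydro-2-pyranone to a diene.

The two structures differ at one position: the group on C2 is a cyclobutyl ring in the cyclobutyl member and a single fluorine atom in the fluoro member. Each reactant is a six-membered ring with one oxygen atom among its members. Going round that ring, the atoms run C1, O7, C3, C8, C2, C4 and back to C1. C3 is a carbonyl carbon, C1 and C8 are methylene carbons, C4 carries a methoxy group, and C2 and C4 share the ring's carbon-carbon double bond. In both reactions, C8-C3 and C1-O7 break, and the ring opens at these two places. C8-C2 rises to a double bond, C4-C1 rises to a double bond, and C2-C4 drops to a single bond. O7-C3 rises to a double bond. C2 belongs to neither breaking bond, and the changed group stands next to a reacting atom, with C2 directly bonded to C8. The products are carbon dioxide, which takes C3, O7 and the carbonyl oxygen, and a diene with methylene ends at C8 and C1, which keeps the changed group on the inner carbon C2.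

The numbers compared are electronic energies in the gas phase; a barrier means, for both members, the height above the reactant at its lowest located minimum; no structure is optimised anew for either level: the geometries are those of B3LYP-D3(BJ)/def2-SVP; gaps of 1.0 kcal/mol or less are left uncalled.

The barriers at B3LYP-D3(BJ)/def2-SVP are 36.7 kcal/mol for the cyclobutyl member and 39.8 kcal/mol for the fluoro member; between the two lies a gap of 3.1 kcal/mol, the cyclobutyl member being the lower.

At ωB97M-V/def2-TZVP the barrier is 43.3 kcal/mol for the cyclobutyl member and 44.3 kcal/mol for the fluoro member; the gap, 1.0 kcal/mol, is too close to call.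

Between B3LYP-D3(BJ)/def2-SVP and ωB97M-V/def2-TZVP the two barriers move by +6.6 kcal/mol (the cyclobutyl member) and +4.5 kcal/mol (the fluoro member); the fluoro member's barrier less the cyclobutyl member's makes a gap of +3.1 kcal/mol before the change and of +1.0 kcal/mol after, a move of 2.1 kcal/mol.

Across 387 counted pairs of 306 reactions in this class, barriers move by 5.7 kcal/mol in the median, gaps by 0.6 kcal/mol, each taken without its sign; in eight of ten pairs the gap moves by 1.3 kcal/mol at most; 267 of the pairs have a gap that is called at B3LYP-D3(BJ)/def2-SVP: at ωB97M-V/def2-TZVP the order is kept in 226 of these, turned round in none and too close to call in 41; the count takes in this pair too.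

Turning to a further pair of the class, the gap at B3LYP-D3(BJ)/def2-SVP carries over to ωB97M-V/def2-TZVP as it is, within 1.3 kcal/mol in eight cases of ten; the barriers themselves move at least twice as far: 5.7 kcal/mol in the median against 0.6 kcal/mol; what is counted is what the change of level does to a pair's gap, not the error of either level.

For this pair the gap's move is 2.1 kcal/mol: beyond the 1.3 kcal/mol that covers eight cases of ten; the order of the two is called at B3LYP-D3(BJ)/def2-SVP and too close to call at ωB97M-V/def2-TZVP.

How often such an estimate holds was counted on some computed cases of the class; for further cases it may hold less often.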